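`C[Se@@:2](=[O:7])[C:1]1([CH:9]2CCCC2)CCC1`

The bonds to make and break, H9-O7, H9-C9 and C1-Se2, all stand in this reaction as drawn: `C[Se@@:2](=[O:7])[C:1]1([CH:9]2CCCC2)CCC1>>C[Se:2][OH:7].C1C[C:1](=[C:9]2CCCC2)C1`. As drawn, from left to right, this step is a selenoxide syn elimination. What do you have at the start? One molecule, with Se2 as a stereocentre that carries a methyl group, the doubly bonded oxygen O7 and the ring carbon C1. What sits at C1? It belongs to a four-membered ring, and besides Se2 and its two ring neighbours it has one further partner, C9. And at C9? This is a carbon of a five-membered ring, and the single hydrogen it bears is H9. Where does H9 go? It passes from C9 to O7: H9-C9 breaks and H9-O7 forms. C1-Se2 breaks as well, and the one molecule becomes two. In the selenium product, Se2 bears the methyl group and a single bond to O7, which now carries the former H9. In the hydrocarbon, C9-C1 rises to a double bond that joins the four-membered ring to the five-membered ring. The geometries come from B3LYP-D3(BJ)/def2-SVP; the barriers, electronic energies in the gas phase, count from the reactant at its lowest located minimum. Between B3LYP-D3(BJ)/def2-SVP and B3LYP-D3(BJ)/def2-TZVP this step's barrier moves by +2.3 kcal/mol: from 19.5 kcal/mol to 21.8 kcal/mol. The moves of 151 steps computed alike in its class have the median +2.6 kcal/mol; eight of ten of those steps lie between +1.6 kcal/mol and +3.2 kcal/mol: this step lies inside that span. What carries over to a next step computed alike is the barrier at B3LYP-D3(BJ)/def2-SVP plus the class's median, with an allowance of 1.0 kcal/mol, as an estimate of the barrier at B3LYP-D3(BJ)/def2-TZVP: it held in eight of ten or more of these steps. With nothing added this step's barriers at B3LYP-D3(BJ)/def2-SVP and at B3LYP-D3(BJ)/def2-TZVP lie 2.3 kcal/mol apart; adding the median gives 22.1 kcal/mol and leaves 0.3 kcal/mol: within the allowance. The 151 steps counted include this step.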